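Question: for the step `Clc1ccccc1[N:8]=[N+:2]=[N-:5].C[C:4]1=[C:3](C)C(=O)OC1=O>>C[C@@:4]12C(=O)OC(=O)[C@:3]1(C)[N:5]=[N:2][N:8]2c1ccccc1Cl`, where does the transition state lie on the path, how high does it stand, and how do the energy and the two new bonds run from the reactant end to the product end?

Answer: the bonds change in a ring of five atoms, N8, N2, N5, C3 and C4. Three of these atoms are the nitrogen chain of the azide `[N-:5]=[N+:2]=[N:8]c1ccccc1Cl`: N8 is bonded to the chlorophenyl ring, N2 is the central nitrogen with the formal positive charge, and N5 is the terminal nitrogen with the formal negative charge. The chlorine stands on the ring carbon next to the one that bears N8. The other two atoms are the doubly bonded carbons of `C[C:4]1=[C:3](C)C(=O)OC1=O`, a five-membered ring that closes through one oxygen and two carbonyl carbons. Each of C3 and C4 carries a methyl group and a carbonyl carbon of that ring.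

As drawn, two bonds form: N8-C4 and N5-C3. N8-N2 drops to a single bond, and C4-C3 drops to a single bond. The product `C[C@@:3]12[N:5]=[N:2][N:8](c3ccccc3Cl)[C@:4]1(C)C(=O)OC2=O` holds a new five-membered ring of N8, N2, N5, C3 and C4, fused to the old one along C4-C3, with N5 and N2 joined by a double bond. The product as drawn carries no formal charges.

The step drawn here, read from left to right, is a 1,3-dipolar cycloaddition of an azide to an alkene.

Here the level is B3LYP-D3(BJ)/def2-SVP in the gas phase, energies are told in electronic energy and a barrier is measured from the complex of the two partners, save where something else is named. Bond orders are Wiberg bond orders in the IAO basis.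

The atoms to look at near the start of the stretch are N8 and C4, and N5 and C3. At 2% of the stretch of the path in which the bonds change, the electronic energy at B3LYP-D3(BJ)/def2-SVP in the gas phase is 11.9 kcal/mol above the complex of the two partners, with N8-C4 at 2.50 Å (bond order 0.05), N5-C3 at 2.58 Å (0.05). The path has a single stage.

Where does the transition state lie? The transition state comes at 49% of the stretch of the path in which the bonds change. How high does it stand? The calculation gives a 23.6 kcal/mol barrier in electronic energy above the complex of the two partners at B3LYP-D3(BJ)/def2-SVP in the gas phase. Beside it stands a 25.6 kcal/mol barrier in electronic energy above the complex of the two partners at ωB97M-V/def2-TZVP//B3LYP-D3(BJ)/def2-SVP in the gas phase. Is this transition state early, central or late? Early or late is judged here by the bond orders: on average the two forming bonds have come 41% of their way at the transition state (early under 40%, late over 60%), which makes it central; the place on the way, in per cent of the stretch, is a second measure.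

Towards the close of the stretch, the atoms to read are again N8 and C4, and N5 and C3. At 97% of the stretch of the path in which the bonds change, the electronic energy at B3LYP-D3(BJ)/def2-SVP in the gas phase is 1.3 kcal/mol above the complex of the two partners, with N8-C4 at 1.59 Å (bond order 0.85), N5-C3 at 1.58 Å (0.89). The point at 97% of that stretch is not the path's end: its energy stands 6.1 kcal/mol above the minimum at the product end of the path. The step has a reaction energy that comes to -4.8 kcal/mol in electronic energy between the minima at the two ends of the path at B3LYP-D3(BJ)/def2-SVP in the gas phase. With the geometries unchanged, a better level, ωB97M-V/def2-TZVP, gives this step a reaction energy of -12.9 kcal/mol.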